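Start with the bonds. In `Fc1ccc([N:9]=[N+:6]=[N-:4])cc1.c1coc([C:7]#[CH:1])c1>>Fc1ccc(-[n:9]2[n:6][n:4][cH:1][c:7]2-c2ccco2)cc1` I have to make two bonds, N9-C7 and N4-C1. As drawn, no pair of atoms joined in the reactants comes apart. C7-C1 starts as a triple bond and ends inside the new ring. N9-N6 and N6-N4 stay as bonds of that ring. N6 carries a formal positive charge and N4 a formal negative charge, and the drawn product shows neither.

Now the substituents. N9 carries the fluorophenyl ring. C7 carries the furan ring. C1 keeps its hydrogen. So N9-C7 puts the two rings on neighbouring atoms of the product's new five-membered ring, which is made of N9, N6, N4, C1 and C7.

The step drawn here, read from left to right, is a 1,3-dipolar cycloaddition of an azide to an alkyne.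

At the saddle point the reacting atoms form a ring of five atoms. That saddle point and the minima on both sides were optimised at B3LYP-D3(BJ)/def2-SVP. Every other level I use is a single point on those geometries. So I have two questions. How high is this saddle point at each level? And what becomes of the reaction energy from one level to the next?

I need an energy convention now. Here the level is B3LYP-D3(BJ)/def2-SVP in the gas phase, energies are told in electronic energy and a barrier is measured from the separated molecules, save where something else is named.

I take shifts before absolute values. With B3LYP-D3(BJ)/def2-SVP as the reference, B3LYP/6-31G(d)//B3LYP-D3(BJ)/def2-SVP gives a barrier, counted from the separated molecules, that is 5.7 kcal/mol higher, in electronic energy in the gas phase.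

One more shift remains. With B3LYP-D3(BJ)/def2-SVP as the reference, ωB97X-D/def2-TZVP//B3LYP-D3(BJ)/def2-SVP gives a barrier, counted from the separated molecules, that is 8.2 kcal/mol higher, in electronic energy in the gas phase.

Now I want the barriers themselves, with the reference in front and the other two in the same order as their shifts. The barrier in electronic energy above the separated molecules in the gas phase, always with the saddle point and the minima on both sides as optimised at B3LYP-D3(BJ)/def2-SVP, comes to 12.4 kcal/mol at B3LYP-D3(BJ)/def2-SVP, 18.1 kcal/mol at B3LYP/6-31G(d) and 20.6 kcal/mol at ωB97X-D/def2-TZVP.

That leaves the two ends of the step. I commit to the same order again, reference in front. The step comes out with a reaction energy of -70.8 kcal/mol between the separate, relaxed molecules of the two sides, in electronic energy at B3LYP-D3(BJ)/def2-SVP in the gas phase. Next stands a reaction energy of -65.3 kcal/mol between the separate, relaxed molecules of the two sides, in electronic energy at B3LYP/6-31G(d)//B3LYP-D3(BJ)/def2-SVP in the gas phase. Then comes a reaction energy of -70.7 kcal/mol between the separate, relaxed molecules of the two sides, in electronic energy at ωB97X-D/def2-TZVP//B3LYP-D3(BJ)/def2-SVP in the gas phase.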